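Which number is "the barrier" of this step, when one saddle point can be quoted in so many ways?

Let us start with the drawing: `CC(C)(C)[C@@:8]1(C)[CH:5]=[CH:2][C:4]1=O>>CC(C)(C)/[C:8](C)=[CH:5]\[CH:2]=[C:4]=O`. C8 carries a methyl group and a tert-butyl group, and it is bonded to the carbonyl carbon C4 on one side and to C5 on the other. C5 and C2 are the two carbons of the ring double bond, each with one hydrogen, and C2 stands next to C4. The molecule on the left is a four-membered ring with a ketone carbonyl. Reading across to the right, C4-C8 breaks, C5-C8 rises to a double bond, C2-C5 drops to a single bond and C4-C2 rises to a double bond. The step drawn here, read from left to right, is an electrocyclic ring opening of a cyclobutenone to a vinylketene.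

What would one expect from these structures alone? The forecaster reasoned that opening the ring should release energy stored in the four-membered ring and around the quaternary C8. The forecaster mistakenly expected the tert-butyl group to turn outward, though the drawn Z product has it turned inward, and reasoned that an outward turn should ease the climb as well. The forecaster therefore expected a barrier well below that of a cyclobutenone without these groups. For the overall energy, the forecaster expected a reaction close to thermoneutral and slightly uphill because the ketene would gain only a little from conjugation and would give up the ketone carbonyl.

Now to your question. A barrier is the climb from the reactant to the saddle point, and its size depends on the kind of energy used to measure it. What follows is electronic energy at ωB97M-V/def2-TZVP on geometries from B3LYP-D3(BJ)/def2-SVP in the gas phase wherever nothing else is named, with each barrier counted from the reactant at its lowest located minimum. For the bare electronic energy, the calculation finds a 33.6 kcal/mol barrier in electronic energy above the reactant at its lowest located minimum at ωB97M-V/def2-TZVP//B3LYP-D3(BJ)/def2-SVP in the gas phase. The blind forecast of 27.0 kcal/mol for the barrier in electronic energy above the reactant at its lowest located minimum at ωB97M-V/def2-TZVP//B3LYP-D3(BJ)/def2-SVP in the gas phase was 6.6 kcal/mol too low.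

Keep the saddle point in place and change only what is counted. Zero-point energy comes first, and with it the step has a 31.9 kcal/mol barrier in electronic energy with zero-point energy above the reactant at its lowest located minimum at ωB97M-V/def2-TZVP//B3LYP-D3(BJ)/def2-SVP in the gas phase. Enthalpy is the next kind, and here the step shows a 31.9 kcal/mol barrier in enthalpy above the reactant at its lowest located minimum at ωB97M-V/def2-TZVP//B3LYP-D3(BJ)/def2-SVP in the gas phase. Free energy comes next, and the harmonic treatment yields a 31.7 kcal/mol barrier in free energy (harmonic, 1 atm) above the reactant at its lowest located minimum at ωB97M-V/def2-TZVP//B3LYP-D3(BJ)/def2-SVP in the gas phase. Going from electronic energy to free energy (harmonic, 1 atm) at B3LYP-D3(BJ)/def2-SVP in the gas phase lowers the barrier, counted from the reactant at its lowest located minimum, by 1.9 kcal/mol. The low modes after Grimme give a 31.7 kcal/mol barrier in free energy (low modes after Grimme, 1 atm) above the reactant at its lowest located minimum at ωB97M-V/def2-TZVP//B3LYP-D3(BJ)/def2-SVP in the gas phase. The standard state of a free energy for a dissolved substance is the reference concentration, taken as unit molarity, to which every species is referred. In that state, with the low modes after Grimme, the step has a 31.7 kcal/mol barrier in free energy (low modes after Grimme, 1 M) above the reactant at its lowest located minimum at ωB97M-V/def2-TZVP//B3LYP-D3(BJ)/def2-SVP in the gas phase.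

So each of these is a correct answer, provided you name its kind of energy along with it. Then look at where the step leads.

The path ends with a 4.1 kcal/mol reaction energy in electronic energy between the minima at the two ends of the path at ωB97M-V/def2-TZVP//B3LYP-D3(BJ)/def2-SVP in the gas phase. The same ends show a 0.1 kcal/mol reaction energy in electronic energy between the minima at the two ends of the path at B3LYP-D3(BJ)/def2-SVP in the gas phase. The two sides have a 1.9 kcal/mol reaction energy in electronic energy between the separate, relaxed molecules of the two sides at ωB97M-V/def2-TZVP//B3LYP-D3(BJ)/def2-SVP in the gas phase. The blind forecast of 2.0 kcal/mol for the reaction energy in electronic energy between the separate, relaxed molecules of the two sides at ωB97M-V/def2-TZVP//B3LYP-D3(BJ)/def2-SVP in the gas phase was 0.1 kcal/mol too high, which counts as a hit.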